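`CO[C:9]1=[C:5](C)[CH2:3]S[CH2:8]1>>CO[c:9]1[c:5](C)[cH:3]s[cH:8]1.[H][H]`

`COC(=O)O[C:9]1=[C:5](C)[CH2:3]S[CH2:8]1>>COC(=O)O[c:9]1[c:5](C)[cH:3]s[cH:8]1.[H][H]`

One class holds both reactions shown: taken from left to right as drawn, either one is a loss of dihydrogen from a five-membered ring (a 1,4-elimination across the ring).

Both reactions share one frame on the left-hand side: a five-membered ring of C3, C5, C9, C8 and a sulfur atom. The sulfur atom joins C3 to C8, both of them methylene carbons; C5 carries a methyl group, and C5 and C9 share the double bond of the ring. The right-hand side of each reaction holds two molecules: dihydrogen and a thiophene built on the same ring atoms. In both reactions H3-H8 forms, while H3-C3 and C8-H8 break. Within the ring, C3-C5 and C9-C8 each rise to a double bond, and C5-C9 drops to a single bond.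

The one group that is changed stands on C9, bound through an oxygen atom, on the left-hand side and on the right-hand side alike. That oxygen atom bears a methyl group in the methoxy member and a methoxycarbonyl group in the methoxycarbonyloxy member. C9 is thus itself an atom whose ring bonds change. It is next to C8, the carbon that carries H8 on the left-hand side, and next to C5. C3, the carbon that carries H3, lies two ring bonds away from C9, through C5.

Right-hand side less left-hand side, taken between the separate, relaxed molecules of the two sides: that is either member's reaction energy; only the medium changes; the reaction energies stay electronic and at B3LYP-D3(BJ)/def2-SVP; the structures of reactants and products were optimised once, in the gas phase, and both media use them; lower means further towards the negative; at 1.0 kcal/mol or less apart, two reaction energies are too close to call.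

The methoxy member's reaction energy in the gas phase amounts to 15.2 kcal/mol, the methoxycarbonyloxy member's to 17.3 kcal/mol, so that the methoxy member lies 2.1 kcal/mol lower.

In a conductor-like polarizable continuum model of acetonitrile the reaction energy of the methoxy member is 15.5 kcal/mol and that of the methoxycarbonyloxy member 18.6 kcal/mol; the methoxy member's reaction energy is the lower of the two, by 3.1 kcal/mol.

The methoxycarbonyloxy member's reaction energy less the methoxy member's equals the energy of an exchange on paper, in which the methoxycarbonyloxy member's reaction runs forwards and the methoxy member's backwards.

On going from the gas phase to the conductor-like model of acetonitrile the reaction energy of the methoxy member shifts by +0.3 kcal/mol, the one of the methoxycarbonyloxy member by +1.3 kcal/mol; the difference reads +2.1 kcal/mol in the gas phase and +3.1 kcal/mol in the conductor-like model of acetonitrile and so changes by 1.0 kcal/mol.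

Within the class (247 counted pairs from 215 reactions), by size, reaction energies shift by 1.1 kcal/mol in the median and differences change by 0.2 kcal/mol; eight in ten differences change by no more than 0.4 kcal/mol; for the 97 pairs that can be ranked in the gas phase, the ranking in the conductor-like model of acetonitrile is the same in 90, reversed in none and too close to call in 7; this pair was itself counted for the class.

For a pair of the class that was not counted, the difference in the conductor-like model of acetonitrile can be put equal to the one in the gas phase, a rule that is off by 0.4 kcal/mol or less eight times out of ten; of the 97 ranked pairs the ranking survives in 90; a difference changes by 0.2 kcal/mol in the median, a reaction energy on its own shifts by 1.1 kcal/mol: at least twice as much; the accuracy of the continuum model is not what these counts test.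

Held against that rule, this pair's difference changes by 1.0 kcal/mol, outside the rule's 0.4 kcal/mol; and the methoxy member keeps the lower reaction energy from the gas phase to the conductor-like model of acetonitrile.

How often such an estimate holds was counted on some computed cases of the class; for further cases it may hold less often.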